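`O=[C:6]1[CH2:2][C@:1](c2ccoc2)(C(F)(F)F)[O:8]1`

The bonds that have to change here are C2-C6, C1-O8, C2-C1 and O8-C6, and all four stand in this reaction: `O=[C:6]1[CH2:2][C@:1](c2ccoc2)(C(F)(F)F)[O:8]1>>O=[C:6]=[O:8].FC(F)(F)[C:1](c1ccoc1)=[CH2:2]`. The step drawn here, read from left to right, is a loss of carbon dioxide from a beta-lactone ([2+2] cycloreversion to an alkene).

The starting molecule, `O=[C:6]1[CH2:2][C@:1](c2ccoc2)(C(F)(F)F)[O:8]1`, has one four-membered ring, which runs C1, C2, C6, O8 and back to C1. The four bonds named at the start are the four bonds of this ring, and each of them changes. C6 is the carbonyl carbon of the lactone. It has three neighbours: a double-bonded oxygen outside the ring, C2 on one side and the ring oxygen O8 on the other. C2 is a methylene carbon with two hydrogens. C1 carries no hydrogen. Its four neighbours are C2, O8, the carbon of a trifluoromethyl group and a furan ring, attached through a beta carbon of the furan. These four groups are all different, so C1 is a stereocentre as drawn. The furan ring and the trifluoromethyl group stay as they are, and so do the two hydrogens on C2.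

On the bond side, C2-C6 breaks and C1-O8 breaks, which opens the ring and leaves two separate molecules. C2-C1 rises to a double bond, and O8-C6 rises to a double bond. One product is carbon dioxide, `O=[C:6]=[O:8]`, in which C6 now bears O8 and the former carbonyl oxygen, both by double bonds. The other is the alkene `[CH2:2]=[C:1](c1ccoc1)C(F)(F)F`, with a methylene end at C2 and with the trifluoromethyl group and the furan ring both on C1, which is no longer a stereocentre.

B3LYP-D3(BJ)/def2-SVP, gas phase, for energies, geometries and harmonic frequencies alike; in this class one molecule passes through the saddle point, and both barriers count from the reactant at its lowest located minimum. Zero-point energy is what a molecule's vibrations keep at absolute zero; a barrier takes in its change from starting point to saddle point. 33.7 kcal/mol in electronic energy, 31.5 kcal/mol with zero-point energy: a correction of -2.2 kcal/mol. 170 reactions counted for the class: a median correction of -2.4 kcal/mol, four in five between -2.8 kcal/mol and -2.0 kcal/mol. Taking 2.4 kcal/mol off the electronic barrier of each of these reactions gave the one with zero-point energy to within 0.4 kcal/mol in at least four cases in five: the margin to keep. For this reaction the median correction gives 31.3 kcal/mol, the computed barrier 31.5 kcal/mol: a gap of 0.2 kcal/mol, inside the margin. B3LYP-D3(BJ)/def2-SVP puts this step's electronic barrier too low: on the same geometries ωB97M-V/def2-TZVP gives 41.8 kcal/mol.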